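In the reaction as drawn, `C/[N+:7]([CH2-:4])=[CH:5]/c1ccccc1.CC(=O)[C:1]#[CH:9]>>CC(=O)[C:1]1=[CH:9][C@@H:5](c2ccccc2)[N:7](C)[CH2:4]1`, a phenyl ring sits on C5 and an acetyl group on C1, and both of these carbons are reacting atoms. The step drawn here, read from left to right, is a 1,3-dipolar cycloaddition of an azomethine ylide to an alkyne.

The ylide `[CH2-:4]/[N+:7](C)=[CH:5]\c1ccccc1` offers three reacting atoms in a row: C4, N7 and C5. N7 stands in the middle, carries a methyl group and bears the formal positive charge, and it is joined to C5 by a double bond. C4 is a methylene end with two hydrogens and the formal negative charge. C5 carries one hydrogen next to its phenyl ring. The alkyne `[CH:9]#[C:1]C(C)=O` brings the triple bond C9-C1, with one hydrogen on C9 and the carbonyl carbon of the acetyl group on C1. Each partner thus has two different ends. The pairing drawn here joins the phenyl-bearing end of the ylide to the hydrogen-bearing carbon of the alkyne, and the methylene end to the acetyl-bearing carbon. Two bonds form, C5-C9 and C4-C1. C5-N7 drops to a single bond, and C9-C1 drops to a double bond. At the saddle point, C1, C9, C5, N7 and C4 form a ring of five atoms. What is new in the product is a neutral five-membered ring with nitrogen as its one heteroatom. Its double bond joins C1, still bearing the acetyl group, to C9, and C5 is now a stereocentre with a defined configuration as drawn.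

The geometries come from B3LYP-D3(BJ)/def2-SVP; the barriers, electronic energies in the gas phase, count from the complex of the two partners. The barriers here count from the complex to which the two molecules first bind: at B3LYP-D3(BJ)/def2-SVP it lies 11.0 kcal/mol below them, and from them the barrier would read -8.1 kcal/mol, a negative number. The depth of the complex is no sharp number here: in a double-zeta basis close partners borrow each other's basis functions, and that lowers both the complex and the transition state by a few kcal/mol against the separated molecules. This step's barrier reads 2.9 kcal/mol at B3LYP-D3(BJ)/def2-SVP and 3.0 kcal/mol at ωB97M-V/def2-TZVP, a move by +0.1 kcal/mol. The 137 steps of its class computed alike show +1.1 kcal/mol in the median for that change, eight of ten between 0.0 kcal/mol and +1.7 kcal/mol: this step lies inside that span. The barrier at B3LYP-D3(BJ)/def2-SVP with the class's median added came within 1.1 kcal/mol of the barrier at ωB97M-V/def2-TZVP in eight of ten or more of these steps: allow for as much on a next step of the class. On this step itself 2.9 kcal/mol with the median added gives 4.0 kcal/mol, 1.0 kcal/mol from the 3.0 kcal/mol at ωB97M-V/def2-TZVP: within that allowance; with nothing added the two barriers lie 0.1 kcal/mol apart; this step is one of the 137 steps counted.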